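Two new bonds have to be made in `Cl[C:2]1=[CH:4]C[CH:7]=[CH:9]1.COC(=O)[C:5](OC(C)=O)=[CH2:3]>>COC(=O)[C@@:5]1(OC(C)=O)[C@H:7]2C[C@H:4]([C:2](Cl)=[CH:9]2)[CH2:3]1`: C4-C3 and C7-C5. In the same step C4-C2, C9-C7 and C3-C5 each drop to a single bond, and C2-C9 rises to a double bond. C4 and C7 belong to the five-membered ring of `Cl[C:2]1=[CH:4]C[CH:7]=[CH:9]1`, whose C2 bears the chlorine. C3 and C5 are the alkene carbons of `[CH2:3]=[C:5](OC(C)=O)C(=O)OC`, and C5 carries the methoxycarbonyl group and an acetoxy group. The step drawn here, read from left to right, is a Diels-Alder reaction. At the transition state the reacting atoms form a ring of six atoms, in an exo arrangement, with the carbonyl of the methoxycarbonyl group s-cis to the C3-C5 double bond.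

How high is the barrier of this step? Does that height stay one number when the kind of energy, the level of theory or the medium changes?

What follows is electronic energy at ωB97M-V/def2-TZVP on geometries from B3LYP-D3(BJ)/def2-SVP in the gas phase, with each barrier counted from the separated molecules, wherever nothing else is named. On this basis the saddle point carries a 13.6 kcal/mol barrier at ωB97M-V/def2-TZVP//B3LYP-D3(BJ)/def2-SVP in the gas phase, in electronic energy, above the separated molecules. With zero-point energy the calculation gives a 15.2 kcal/mol barrier at ωB97M-V/def2-TZVP//B3LYP-D3(BJ)/def2-SVP in the gas phase, in electronic energy with zero-point energy, above the separated molecules. Enthalpy brings a 14.7 kcal/mol barrier at ωB97M-V/def2-TZVP//B3LYP-D3(BJ)/def2-SVP in the gas phase, in enthalpy, above the separated molecules, and harmonic free energy brings a 28.9 kcal/mol barrier at ωB97M-V/def2-TZVP//B3LYP-D3(BJ)/def2-SVP in the gas phase, in free energy (harmonic, 1 atm), above the separated molecules. The treatment of low modes after Grimme places each vibration's entropy between that of a harmonic oscillator and that of a free rotor, nearer the rotor the softer the vibration, and leaves zero-point energy and enthalpy harmonic. Under that treatment the saddle point stands at a 29.6 kcal/mol barrier at ωB97M-V/def2-TZVP//B3LYP-D3(BJ)/def2-SVP in the gas phase, in free energy (low modes after Grimme, 1 atm), above the separated molecules. A molar standard state gives a 27.0 kcal/mol barrier at ωB97M-V/def2-TZVP//B3LYP-D3(BJ)/def2-SVP in the gas phase, in free energy (harmonic, 1 M), above the separated molecules with harmonic modes. With low modes after Grimme it gives a 27.7 kcal/mol barrier at ωB97M-V/def2-TZVP//B3LYP-D3(BJ)/def2-SVP in the gas phase, in free energy (low modes after Grimme, 1 M), above the separated molecules.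

Other levels of theory come next. With the saddle point and the minima on both sides kept as optimised at B3LYP-D3(BJ)/def2-SVP, the barrier in electronic energy above the separated molecules in the gas phase comes to 5.5 kcal/mol at B3LYP-D3(BJ)/def2-SVP, 10.8 kcal/mol at M06-2X/6-311+G(d,p), 13.3 kcal/mol at M06-2X/def2-TZVP, 10.3 kcal/mol at ωB97X-D/def2-SVP and 13.6 kcal/mol at ωB97M-V/def2-TZVP. Taken singly, from B3LYP-D3(BJ)/def2-SVP to M06-2X/6-311+G(d,p)//B3LYP-D3(BJ)/def2-SVP the barrier, counted from the separated molecules, rises by 5.3 kcal/mol; both barriers are in electronic energy in the gas phase. Likewise, from B3LYP-D3(BJ)/def2-SVP to M06-2X/def2-TZVP//B3LYP-D3(BJ)/def2-SVP the barrier, counted from the separated molecules, rises by 7.8 kcal/mol; both barriers are in electronic energy in the gas phase. In the same way, from B3LYP-D3(BJ)/def2-SVP to ωB97X-D/def2-SVP//B3LYP-D3(BJ)/def2-SVP the barrier, counted from the separated molecules, rises by 4.8 kcal/mol; both barriers are in electronic energy in the gas phase.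

Solvent enters last. At B3LYP-D3(BJ)/def2-SVP, in electronic energy, a conductor-like polarizable continuum model of toluene in place of the gas phase raises the barrier, counted from the separated molecules, by 1.1 kcal/mol, and at B3LYP-D3(BJ)/def2-SVP, in electronic energy, the SMD (solvation model based on density) continuum model of toluene in place of the gas phase raises the barrier, counted from the separated molecules, by 2.0 kcal/mol. Likewise, at B3LYP-D3(BJ)/def2-SVP, in electronic energy, a conductor-like polarizable continuum model of acetonitrile in place of the gas phase raises the barrier, counted from the separated molecules, by 2.1 kcal/mol, and at B3LYP-D3(BJ)/def2-SVP, in electronic energy, the SMD (solvation model based on density) continuum model of acetonitrile in place of the gas phase raises the barrier, counted from the separated molecules, by 2.5 kcal/mol.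

The path ends at `COC(=O)[C@]1(OC(C)=O)C[C@@H]2C[C@H]1C=C2Cl`. The calculation finds a reaction energy of -28.3 kcal/mol at ωB97M-V/def2-TZVP//B3LYP-D3(BJ)/def2-SVP in the gas phase, in electronic energy, between the minima at the two ends of the path. It also finds a reaction energy of -22.8 kcal/mol at B3LYP-D3(BJ)/def2-SVP in the gas phase, in electronic energy, between the minima at the two ends of the path.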